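A: Start with `[H]/N=[C:5](/[C:8](=N\[H])[C:6](C)=O)[NH2:3]`. C5 carries the amino nitrogen N3 and an imine nitrogen. Its neighbour C8 carries a second imine nitrogen and the acetyl carbon C6, which holds a methyl group and the carbonyl oxygen.

B: And the products?

A: `C[C:6]([NH2:3])=O` and `N=[C:5]=[C:8]=N`. The amino group ends up on the acetyl carbon, so C6-N3 forms. The acetyl group leaves its old neighbour, so C8-C6 breaks. The amino group leaves its carbon, so C5-N3 breaks.

B: What is left of the backbone?

A: C5 and C8, each still bearing its imine nitrogen, drawn as a chain of cumulated double bonds in the second product.

B: Which atoms are involved at the saddle point?

A: N3, C5, C8 and C6. At the saddle point these reacting atoms form a ring of four atoms.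

B: One bond made, two given up, and one molecule turned into two. How high is the barrier, and where does the product side lie? State your convention.

A: Here energies are given in electronic energy at B3LYP-D3(BJ)/def2-SVP in the gas phase, unless something else is named, and a barrier is counted from the minimum at the reactant end of the path. The calculation gives a barrier of 87.6 kcal/mol in electronic energy above the minimum at the reactant end of the path at B3LYP-D3(BJ)/def2-SVP in the gas phase. For the product side it gives a reaction energy of 40.7 kcal/mol in electronic energy between the minima at the two ends of the path at B3LYP-D3(BJ)/def2-SVP in the gas phase.

B: Those are the numbers of the level that found the geometries. How much do they move when the same structures are evaluated otherwise? Begin with the same functional and basis set, the dispersion term removed.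

A: The calculation then gives a barrier of 88.1 kcal/mol in electronic energy above the minimum at the reactant end of the path at B3LYP/def2-SVP//B3LYP-D3(BJ)/def2-SVP in the gas phase, and going from B3LYP-D3(BJ)/def2-SVP to B3LYP/def2-SVP//B3LYP-D3(BJ)/def2-SVP, in electronic energy in the gas phase, moves the barrier, counted from the minimum at the reactant end of the path, by 0.5 kcal/mol, which counts as about the same.

B: And the reaction energy there?

A: The calculation gives a reaction energy of 40.5 kcal/mol in electronic energy between the minima at the two ends of the path at B3LYP/def2-SVP//B3LYP-D3(BJ)/def2-SVP in the gas phase.

B: Next, the other functional with the other basis set. What does the barrier come to?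

A: The single points give a barrier of 87.7 kcal/mol in electronic energy above the minimum at the reactant end of the path at M06-2X/def2-TZVP//B3LYP-D3(BJ)/def2-SVP in the gas phase.

B: The reaction energy?

A: The calculation gives a reaction energy of 40.4 kcal/mol in electronic energy between the minima at the two ends of the path at M06-2X/def2-TZVP//B3LYP-D3(BJ)/def2-SVP in the gas phase.

B: And the shift of the barrier against the geometry's own level?

A: By the calculation, going from B3LYP-D3(BJ)/def2-SVP to M06-2X/def2-TZVP//B3LYP-D3(BJ)/def2-SVP, in electronic energy in the gas phase, moves the barrier, counted from the minimum at the reactant end of the path, by 0.1 kcal/mol, which counts as about the same.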